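I start with the drawing: `c1cccc(c1-c1sc[c:7](n1)[Cl:4])C(N[C@@H]1CNCC1)=O.c1[c:2]([O-:1])cccc1>>C(c1c(cccc1)-c1sc[c:7]([O:1][c:2]2ccccc2)n1)(=O)N[C@H]1CCNC1.[Cl-:4]`. The substrate has a ring of five atoms that holds one sulfur and one nitrogen. In that ring C7 carries Cl4, and its two neighbours are the ring nitrogen and a ring carbon with one hydrogen. The ring carbon between sulfur and nitrogen carries a benzene ring, and the next carbon of that benzene ring bears the amide group. The phenoxide brings O1, which carries the negative charge and sits on C2 of its own benzene ring. Comparing the two sides of the drawing, C7-O1 forms and C7-Cl4 breaks.

In kind, the step is an attack by an anion on an aromatic carbon that bears a halogen.

What I want to know is how high the barrier of this step is. And which kind of energy, counted from which zero, does that word mean here?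

For the first answer, gas-phase electronic energy is meant, measured from the separated molecules, if nothing else is said. The origin of both energies and geometries is a neural network potential, OrbMol v2.

The saddle point of this step comes with a 3.7 kcal/mol barrier in electronic energy above the isolated molecules. The path was followed from a single initial conformer.

Now the kind of energy. The treatment of low modes after Grimme gives each vibration an entropy between that of a harmonic oscillator and that of a free rotor, closer to the rotor the softer the vibration, while zero-point energy and enthalpy stay harmonic. With that treatment, free energy (298 K and 1 atm, Grimme's treatment of low modes) instead of electronic energy lifts the barrier measured from the isolated molecules by 15.3 kcal/mol. The same saddle point then carries a 19.0 kcal/mol barrier in free energy above the isolated molecules.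

What about the zero? The substrate and the phenoxide can also be taken as one bound pair, and the count can begin there. From the two partners' complex the electronic barrier is 23.7 kcal/mol higher than from the isolated molecules. For that pair the calculation shows a 27.4 kcal/mol barrier in electronic energy above the partners' complex. The free-energy figure for the pair is a 28.5 kcal/mol barrier in free energy above the two partners' complex.

On the product side, O1 sits on C7 and Cl4 has left as chloride.

The step has a reaction energy that comes to -21.4 kcal/mol in electronic energy from the first minimum to the last, the products lying together as one complex (a count from the complex of the reactants, not from the separated molecules). The potential aims to copy ωB97M-V with def2-TZVPD. To match DFT on like steps, the energy of the saddle point was lowered by three tenths of a kcal/mol.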